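`CC[C:2](C)=[C:7]=O.FC(F)[CH:9]=[O:6]`

C2 of the ketene carries an ethyl group and a methyl group and is doubly bonded to C7, and C7 is doubly bonded in turn to an oxygen atom, so C7 has two neighbours and no substituent of its own. In the aldehyde, C9 carries one hydrogen and a difluoromethyl group and is doubly bonded to O6, the carbonyl oxygen, which has no other neighbour. The two fluorine atoms stand on the carbon bonded to C9, and neither partner has a formal charge. The reaction as drawn is `CC[C:2](C)=[C:7]=O.FC(F)[CH:9]=[O:6]>>CC[C@@:2]1(C)[C:7](=O)[O:6][C@@H:9]1C(F)F`. Every atom of both partners reappears in the product, and nothing is split off. Comparing the two sides pairs the atoms: C2 meets C9, and C7 meets O6. C2-C9 forms as a new carbon-carbon bond. C7-O6 forms as a new carbon-oxygen bond. C2-C7 drops to a single bond, and C9-O6 drops to a single bond. The oxygen atom on C7 keeps its double bond as drawn. The product is a four-membered lactone, its ring built from three carbons and one oxygen. Going round that ring, C2 is bonded to C7, C7 to O6, O6 to C9 and C9 back to C2. C7 is now the carbonyl carbon of the lactone, with three neighbours, and O6 is the ring oxygen. C2 ends up with four carbon neighbours: the ethyl group, the methyl group, C7 and C9. C9 ends up bonded to its hydrogen, the difluoromethyl group, O6 and C2. Both C2 and C9 are stereocentres in the product as drawn, each with a defined configuration, and the difluoromethyl group stays intact.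

No structure was relaxed in a solvent: each number there rests on single points at the gas-phase geometries and is set against the gas phase; energies are electronic, at B3LYP-D3(BJ)/def2-SVP, the barrier counted from the complex of the two partners; 0.5 kcal/mol or less counts as about the same. The calculation assigns this step a barrier of 25.8 kcal/mol in the gas phase. For acetonitrile, the conductor-like model lowers the barrier by 2.2 kcal/mol; SMD lowers it by 2.0 kcal/mol. For toluene, the conductor-like model lowers the barrier by 1.1 kcal/mol; SMD lowers it by 0.9 kcal/mol. Of the two solvents in the conductor-like model, acetonitrile gives the lower barrier, by 1.1 kcal/mol. By charge is meant the IAO charge. The labelled atoms are C2 and C7 of the ketene and C9 and O6 of the aldehyde: C2-C9 forms, C7-O6 forms, C2-C7 drops to a single bond and C9-O6 drops to a single bond. The labelled atoms bear 0.14 e more charge, whatever its sign, at the transition state than at the reactant end of the path. In every 100 steps computed alike whose labelled atoms bear over 0.10 e more charge, signs aside, at the transition state, acetonitrile in the conductor-like model lowers the barrier in 64, raises it in 15 and leaves it about the same in 21: this step belongs to the 64 with the lower barrier; in SMD acetonitrile lowers this step's barrier.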